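The forecaster thought first of a carboxyl group moving across an opening three-membered ring. To see what that means, read the structures. The reactant `C[C:4]1(C)[C@H:5](C)[C@@:1]1(C)[C:2](=O)O` is a cyclopropane built of C1, C4 and C5. C1 carries a methyl group and the carboxyl carbon C2, C4 carries two methyl groups, and C5 carries one methyl group and a hydrogen. The product `C[C:4](C)([C:2](=O)O)/[C:1](C)=[CH:5]/C` is an open chain. C4-C5 breaks, C1-C2 breaks, C4-C2 forms, and C1-C5 rises to a double bond.

How high would the climb be? The forecaster reasoned that a carboxyl carbon should be a poor migrating group, since its bridging position would have few electrons to support a three-centre arrangement. It reasoned that the carbonyl could take up some density, but that two carbon-carbon bonds would still have to give way in one step. The forecaster argued that the methyl groups on C4 and C1 should stabilise whatever radical or cationic character develops there. From this it expected a barrier that is high yet still passable.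

Where would C2 sit at the top? The forecaster pictured it bridging C1 and C4 roughly evenly. It expected both contacts to be stretched beyond ordinary single bonds, and it expected the old contact to C1 to be the shorter of the two, since bond formation to C4 should trail. As to position, the forecaster judged that making and breaking would each be partly done, and it guessed a central transition state.

What has to be known first is the geometry of the saddle point, where the reacting atoms form a ring of four atoms. It is marked by a single imaginary frequency of 233i cm-1. Start with the new bond to the carboxyl carbon: the optimised structure has C4-C2 at 1.56 Å at the transition state, against C4-C2 at 1.53 Å at the product end of the path. On that distance, the blind forecast of 2.15 Å for C4-C2 at the transition state is 0.59 Å longer than the calculated value. Then the old bond of the same carbon. It starts with C1-C2 at 1.50 Å at the reactant end of the path, and the saddle point shows C1-C2 at 1.61 Å at the transition state. The forecast of 1.95 Å for C1-C2 is 0.34 Å longer than the calculated value. How do the two compare? C1-C2 at the transition state, 1.61 Å, is longer than C4-C2, 1.56 Å. The ring bond remains to be asked about: the calculation finds C4-C5 at 1.51 Å at the reactant end of the path and then C4-C5 at 2.15 Å at the transition state.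

Which bond carries the motion over the top? Of the stretching of the three forming and breaking bonds in the imaginary mode, C4-C5 makes up 76%.

Lengths alone do not tell how much bonding is left, and a definition is needed here: by bond order is meant the Wiberg bond order in the IAO basis, by charge the IAO charge, at B3LYP-D3(BJ)/def2-SVP. With that settled, C4-C2 has covered 89% of the way to its product bond order at the transition state, while C1-C2 has covered 24% of the way to its product bond order. The forecaster's guess that bond formation to C4 would trail, leaving the old contact to C1 the shorter, does not hold. For the ring bond, C4-C5 has covered 60% of the way to its product bond order. The bond between the two carbons of the coming alkene shows a bond order of 1.44 for C1-C5. Over all three, the three forming and breaking bonds have made 58% of their change in bond order on average. Regarding where on the path the saddle point lies, the blind forecast that the transition state would be central holds: the transition state is central.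

Only the energy is left, and it needs its convention: what follows is electronic energy at M06-2X/def2-TZVP on geometries from B3LYP-D3(BJ)/def2-SVP in the gas phase wherever nothing else is named, with each barrier counted from the minimum at the reactant end of the path. From one end of the path to the other, the computed change is a reaction energy of -1.8 kcal/mol in electronic energy between the minima at the two ends of the path at M06-2X/def2-TZVP//B3LYP-D3(BJ)/def2-SVP in the gas phase. Between these ends stands a barrier of 79.2 kcal/mol in electronic energy above the minimum at the reactant end of the path at M06-2X/def2-TZVP//B3LYP-D3(BJ)/def2-SVP in the gas phase. As for the height, the blind forecast of 52.0 kcal/mol for the barrier in electronic energy above the minimum at the reactant end of the path at M06-2X/def2-TZVP//B3LYP-D3(BJ)/def2-SVP in the gas phase lies 27.2 kcal/mol under the calculated value.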